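What did the forecaster have to go on? It had the drawn reactant `CC(N)[CH:7](N)[OH:4]`, the two products `CC(N)[C:7](N)=[O:4]` and `[H][H]`, and the list of bonds that change. It had no geometry, no energy and no bond order. The drawing shows C7 carrying the hydrogen H7, an amino group, and the hydroxyl oxygen O4 with its hydrogen H4. C7-H7 breaks, O4-H4 breaks, H4-H7 forms, and the reacting atoms C7, O4, H4 and H7 make up a ring of four atoms.

From this the forecaster reasoned that the two leaving hydrogens would have to be pressed toward each other across a small ring while the new carbonyl would only be starting to form. It therefore expected a very demanding step for a plain alcohol. The forecaster argued that the amino group on C7 should ease the climb, since the product would be an amide and since positive character on C7 could be shared with nitrogen. The forecaster assumed that the other amine and the methyl group would only look on. As to geometry, the forecaster pictured a late transition state, with the new hydrogen-hydrogen contact expected close to its final length and the oxygen-hydrogen bond expected to be clearly stretched.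

How long is each of these bonds where the path tops out? The starting point has O4-H4 measuring 0.97 Å at the reactant end of the path, and at the saddle point the optimised structure has O4-H4 measuring 1.09 Å at the transition state. On that bond, the forecast of 1.35 Å for O4-H4 came out 0.26 Å too long. The next distance to ask about is the one between the two hydrogens. Its end value is H4-H7 measuring 0.76 Å at the product end of the path, while the saddle point shows H4-H7 measuring 1.29 Å at the transition state. The forecast of 1.02 Å for H4-H7 came out 0.27 Å too short. The third bond of the ring appears as C7-H7 measuring 2.00 Å.

Lengths alone do not say how far each bond has changed, and a common yardstick is needed: by bond order is meant the Wiberg bond order in the IAO basis, by charge the IAO charge, at B3LYP-D3(BJ)/def2-SVP. On that yardstick, C7-H7 has covered 78% of the way to its product bond order at the transition state, and O4-H4 has covered 41% of the way to its product bond order. For the new bond, H4-H7 has covered 28% of the way to its product bond order. What does this come to over the ring? On average the three forming and breaking bonds stand at 49% of their change in bond order. Regarding where the saddle point lies along the path, the blind forecast that the transition state would be late does not hold: the saddle point is central.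

What remains is the height of the climb, and a height needs a convention: unless something else is named, an energy here is an electronic energy at M06-2X/def2-TZVP on geometries from B3LYP-D3(BJ)/def2-SVP in the gas phase, and a barrier is counted from the minimum at the reactant end of the path. The calculation finds a barrier in electronic energy above the minimum at the reactant end of the path at M06-2X/def2-TZVP//B3LYP-D3(BJ)/def2-SVP in the gas phase that comes to 72.9 kcal/mol. As for the height, the blind forecast of 78.0 kcal/mol for the barrier in electronic energy above the minimum at the reactant end of the path at M06-2X/def2-TZVP//B3LYP-D3(BJ)/def2-SVP in the gas phase came out 5.1 kcal/mol too high.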